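Notes on one swap in a ring-forming step, structures before numbers. The ylide is `C/[N+:7]([CH2-:6])=[CH:2]\C`: C2 carries a methyl, N7 carries a methyl, and C6 is a bare methylene end. One alkyne partner is `COC(=O)CC[C:4]#[CH:3]`, the other `COCC[C:4]#[CH:3]`. In both, C3 is the terminal carbon with its hydrogen, and C4 carries the chain.

Drawn out for the (methoxycarbonyl)methyl member, the reaction is `C/[N+:7]([CH2-:6])=[CH:2]\C.COC(=O)CC[C:4]#[CH:3]>>COC(=O)CC[C:4]1=[CH:3][C@@H:2](C)[N:7](C)[CH2:6]1`. Two bonds form, C2-C3 and C6-C4, and they close a ring of five atoms: C2, C3, C4, C6 and N7. C2-N7 drops to a single bond. C3-C4 is drawn triple in the alkyne and double in the ring. N7 ends up neutral, with C2, C6 and its methyl as neighbours.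

Now the swap itself. The chain on C4 starts with a methylene in both members. Behind that methylene stands either the (methoxycarbonyl)methyl group, with its ester, or the methoxymethyl group. The varied group therefore sits on no reacting atom and next to none; one methylene separates it from C4.

Open questions for later me. Does a swap out on the chain reach the barrier? Which way? Does it reach C6-C4, the bond at the substituted carbon, or C2-C3, the bond at the terminal carbon? Does it reach where the step ends?

Energies next, and the convention for them: here the level is ωB97M-V/def2-TZVP//B3LYP-D3(BJ)/def2-SVP in the gas phase, energies are told in electronic energy and a barrier is measured from the separated molecules, save where something else is named. On the barrier, from the (methoxycarbonyl)methyl member to the methoxymethyl member the barrier in electronic energy above the separated molecules at ωB97M-V/def2-TZVP//B3LYP-D3(BJ)/def2-SVP in the gas phase goes up by 2.6 kcal/mol, from -2.7 kcal/mol to -0.1 kcal/mol.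

Now each transition state, and the convention for its bonds: by bond order is meant the Wiberg bond order in the IAO basis, by charge the IAO charge, at B3LYP-D3(BJ)/def2-SVP. C4 carries the chain. The bond to ask about now is C6-C4, and the charges on the four carbons that gain a bond go with it. Here the two members are about the same in the C6-C4 distance, the charge on C2, the charge on C6, the charge on C3 and the charge on C4, all at the transition state.

Then the bond at the terminal carbon, C2-C3, compared across the pair: C2-C3 at the transition state of the methoxymethyl member, 2.56 Å, is longer than that bond at the transition state of the (methoxycarbonyl)methyl member, 2.51 Å.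

Inside each member, the two distances stand like this. C2-C3 at the transition state of the (methoxycarbonyl)methyl member, 2.51 Å, is shorter than C6-C4, 2.60 Å. C2-C3 at the transition state of the methoxymethyl member, 2.56 Å, and C6-C4, 2.57 Å, are about the same.

How far has each bond come? At the transition state of the (methoxycarbonyl)methyl member, C2-C3 and C6-C4 are about equally far along. Likewise, at the transition state of the methoxymethyl member, C6-C4 and C2-C3 are about equally far along. And for the position along the path, the transition state is early in both members.

Where does the step end? The reaction energy in electronic energy between the separate, relaxed molecules of the two sides at ωB97M-V/def2-TZVP//B3LYP-D3(BJ)/def2-SVP in the gas phase for the methoxymethyl member, -89.6 kcal/mol, is higher than that for the (methoxycarbonyl)methyl member, -91.8 kcal/mol.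

One last look at the barriers of the pair: the barrier in electronic energy above the separated molecules at B3LYP-D3(BJ)/def2-SVP in the gas phase for the methoxymethyl member, -2.3 kcal/mol, is higher than that for the (methoxycarbonyl)methyl member, -6.0 kcal/mol.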